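`CC(=O)O[CH2:4][CH2:9][Se@:8](C)=[O:5]`

H4-O5, H4-C4 and C9-Se8 are the bonds to be made and broken, with C4-C9 and Se8-O5 changing order, in the reaction `CC(=O)O[CH2:4][CH2:9][Se@:8](C)=[O:5]>>CC(=O)O[CH:4]=[CH2:9].C[Se:8][OH:5]`.

The step drawn here, read from left to right, is a selenoxide syn elimination.

Start with the left side, where there is one molecule. The reactant `CC(=O)O[CH2:4][CH2:9][Se@:8](C)=[O:5]` is an acetate ester on a two-carbon chain: the acetoxy oxygen sits on C4, C4 is joined to C9, and C9 is joined to Se8. Se8 carries a methyl group and O5, which is drawn with a double bond to selenium, and Se8 is drawn as a stereocentre. C4 is a methylene carbon, and one of its two hydrogens is the named H4. C9 is a methylene carbon too, with two hydrogens and selenium as its only other neighbour beside C4. So the acetoxy group stands on one reacting carbon, the selenium on the other, and the methyl group on selenium.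

The right side has two molecules. One is `C=COC(C)=O`, vinyl acetate. The other is `C[Se]O`, methaneselenenic acid.

Now go through the changes bond by bond. The H4-C4 bond breaks, and the H4-O5 bond forms as a new bond, so the hydrogen moves from carbon to the oxygen on selenium. The C9-Se8 bond breaks, and this separates the selenium unit from the two-carbon chain. C4-C9 rises to a double bond. Se8-O5 drops to a single bond. That makes one bond formed, two broken and two changed in order.

The rest of the molecule stays as drawn. The ester group remains whole, and its oxygen stays on C4, so in vinyl acetate that oxygen sits directly on the new double bond. C4 holds one hydrogen in the product, and C9 is a methylene end with both of its hydrogens. In the second product, Se8 holds the methyl group and O5, and O5 holds the former H4.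

Trace the atoms involved: H4, O5, Se8, C9 and C4. At the saddle point these reacting atoms form a ring of five.

Energies are electronic, at B3LYP-D3(BJ)/def2-SVP in the gas phase, counted from the minimum at the reactant end of the path; how far a bond has come means the share made of its change in Wiberg bond order between the path's two ends.

The step has a barrier of 19.9 kcal/mol and a reaction energy of -6.5 kcal/mol.

The saddle point in numbers: H4-O5 1.27 Å (bond order 0.42), H4-C4 1.33 Å (bond order 0.48) and C9-Se8 2.47 Å (bond order 0.49).

At the saddle point the three forming and breaking bonds have come 47% of their way on the mean; its class, 35 steps computed alike, has a median of 46%, with eight of ten from 44% to 48%: this step lies at the upper edge of that span, within a point of its end.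

Up to a reaction energy of -6.7 kcal/mol, their median, these steps make up the more downhill half, with saddle points at a median of 46%; the other half at 47%: within a point of each other: in this class the two halves do not part; this step is of the less downhill half.

Beside two other classes computed alike, from the most downhill on, each with its median reaction energy and the median of how far the bonds have come at its saddle points: 208 steps of the kind a retro-Diels-Alder loss of dinitrogen from the bicyclic adduct of an azine and an alkene: -35.3 kcal/mol, 39%; this step's own class, 35 steps: -6.7 kcal/mol, 46%; 52 steps of the kind a 1,3-borotropic shift of an allylboron compound: +5.4 kcal/mol, 54%.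

In this step's class the bonds have come within 2 points of the class's median in eight of ten or more of the steps: so much to allow for on a next step of the class. B3LYP-D3(BJ)/def2-SVP puts this step's barrier too low: on the same geometries ωB97M-V/def2-TZVP gives 30.2 kcal/mol. For steps of this kind ωB97M-V/def2-TZVP puts the reaction energy about 3 kcal/mol higher than B3LYP-D3(BJ)/def2-SVP does, which would make it about -4 kcal/mol for this step.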